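I start with what is drawn: `[C@H](O)([C@H]([N:4](CCC[CH2:3][Br:8])CC)C#Cc1c(F)ccc2c1/C(C(=O)N2)=C/c1c(cc[nH]1)OC)C>>C(C)[N+:4]1([C@@H]([C@@H](C)O)C#Cc2c(ccc3NC(/C(c32)=C\c2[nH]ccc2OC)=O)F)CCC[CH2:3]1.[Br-:8]`. The forecaster reasoned that the lone pair of N4 would attack C3 from the back of C3-Br8. What happens here is a displacement of bromide by an amine of the same chain, which closes a ring. I commit to the two changes that the sides show: N4-C3 forms and C3-Br8 breaks. The product has a five-membered ring with a cationic nitrogen, and bromide stands apart.

Next comes the question of height. The forecaster reasoned that a neutral molecule separating into an ion pair in the gas phase would pay heavily for its charges. It thought attraction within the contact pair would have to cover that cost. It reasoned that the ring constraint would keep N4, C3 and Br8 off a straight line and cost some energy. The forecaster judged that the ethyl group and the branched carbon would hinder N4. It also thought the alkynyl and hydroxyl-bearing neighbours would pull electron density from N4 and raise the barrier modestly. The forecaster argued that the hydroxyl group could reach the departing bromide in a weak contact. It mistakenly thought the large conjugated system could help carry the charge, though a saturated carbon cuts that system off from N4. The forecaster concluded that this balance would give one definite figure for the barrier.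

The geometry comes next. The forecaster expected C3-Br8 to stretch strongly and to show considerable bromide character. It reasoned that the tether and the need to stabilise the charges would favour close approach and a late transition state. It expected N4-C3 to be fairly short on those grounds.

I turn to the calculation. A neural network potential named OrbMol v2 gave both geometries and energies. One convention before I go on: the zero is the minimum at the start of the path, in gas-phase electronic energy.

I take the climb. The computation shows a barrier that comes to 26.4 kcal/mol. The blind guess of 24.0 kcal/mol for the barrier came out 2.4 kcal/mol too low. For the overall balance I note a reaction energy that comes to -6.1 kcal/mol from the first minimum to the last, the products lying together as an ion pair. The path started from a single initial conformer.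

I want the state of both bonds at the transition state. The bond orders are Wiberg values, taken from GFN2-xTB. There I read C3-Br8 with a bond order of 0.50 in the transition state, beside N4-C3 with a bond order of 0.38.

Now the lengths, one bond at a time. I take the bond that breaks. The reactant has C3-Br8 at 1.95 Å at the path's reactant end. The saddle point has C3-Br8 measuring 2.54 Å at the saddle. The forecast of 2.55 Å for C3-Br8 lay 0.01 Å too long.

I take the bond that forms. The product has N4-C3 at 1.52 Å at the product end. The saddle point has N4-C3 of length 1.99 Å at the saddle. The forecast of 2.03 Å for N4-C3 lay 0.04 Å too long. The potential imitates ωB97M-V/def2-TZVPD.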